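What differs is one group. The methyl member, `C[CH2:1][NH:2][O:8][N:7](C)N`, has a methyl group on N7; the hydrogen member, `CCNONN`, has a hydrogen there. The rest of the two molecules is identical. I write the step out: `C[N:7](N)[O:8][NH:2][CH2:1]C>>C[N:7](N)[CH2:1]C.[O:8]=[NH:2]`. Now I read the bonds off it. C1-N7 forms. C1-N2 breaks. N7-O8 breaks. N2-O8 rises to a double bond. The ethyl carbon C1 moves from N2 to N7, and O8 stays on N2.

I note where the change sits. N7 is a reacting atom. It takes the new bond and gives up the old one. The varied group stands on that atom itself, not next to it and not further off. What does that do to the barrier? What does it do to each bond at the transition state? Where does each step end? I take these in turn.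

I start with the barrier. Unless something else is named, an energy here is an electronic energy at ωB97M-V/def2-TZVP on geometries from B3LYP-D3(BJ)/def2-SVP in the gas phase, and a barrier is counted from the minimum at the reactant end of the path. Going from the hydrogen member to the methyl member lowers the barrier in electronic energy above the minimum at the reactant end of the path at ωB97M-V/def2-TZVP//B3LYP-D3(BJ)/def2-SVP in the gas phase by 3.1 kcal/mol, from 87.4 kcal/mol to 84.3 kcal/mol. That is the effect in front of me.

Now the structure at the top of the path, one member at a time. In each member the reacting atoms C1, N2, O8 and N7 form a ring of four atoms there. Where on the path does it stand? The transition state is early in both members.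

N7 carries the change. The bond to ask about next is C1-N7, and I set it against C1-N2, the other changing bond at the moving carbon. How long are they? C1-N7 at the transition state of the hydrogen member, 2.04 Å, is shorter than C1-N2, 2.39 Å. C1-N2 at the transition state of the methyl member, 2.36 Å, is longer than C1-N7, 2.04 Å.

Lengths are one measure. Progress is another. The bond orders are of Wiberg's kind, in the IAO basis, at B3LYP-D3(BJ)/def2-SVP. Which of these two bonds has come further in each member? C1-N2 is further along than C1-N7 at the transition state of the hydrogen member. C1-N2 is further along than C1-N7 at the transition state of the methyl member.

Now N7-O8, the other changing bond at N7. Where does it stand against the two carbon bonds? C1-N7 is further along than N7-O8 at the transition state of the hydrogen member, and at the transition state of the hydrogen member, N7-O8 is less advanced than C1-N2. At the transition state of the methyl member, N7-O8 is less advanced than C1-N7, and at the transition state of the methyl member, N7-O8 is less advanced than C1-N2.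

Next I set the two members side by side. Distance by distance and share by share, what separates them? The two members are about the same in the C1-N7 distance, the C1-N2 distance, the N7-O8 distance, the share of its change in bond order that C1-N7 has made, the share of its change in bond order that C1-N2 has made and the share of its change in bond order that N7-O8 has made, all at the transition state.

I hold on to that and move to the end of the path. Where does each step finish? The reaction energy in electronic energy between the minima at the two ends of the path at ωB97M-V/def2-TZVP//B3LYP-D3(BJ)/def2-SVP in the gas phase for the methyl member, 0.4 kcal/mol, is lower than that for the hydrogen member, 7.9 kcal/mol.

One check remains. How far does the effect on the barrier hang on the method? The calculation also has a barrier for the hydrogen member of 83.5 kcal/mol in electronic energy above the minimum at the reactant end of the path at B3LYP-D3(BJ)/def2-SVP in the gas phase. Beside it stands a barrier for the methyl member of 81.0 kcal/mol in electronic energy above the minimum at the reactant end of the path at B3LYP-D3(BJ)/def2-SVP in the gas phase.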